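`n1c(N)c2c(n(cn2)CC[NH:5][N:1]2[CH2:4][CH2:8][N:7]([CH2:6][CH2:2]2)[CH3:3])nc1`

Start with the groups that flank the ring: a methyl group, C3, sits on N7, and N1 carries N5, whose ethylene chain runs out to a purine bearing an amino group. Here is the whole molecule: `n1c(N)c2c(n(cn2)CC[NH:5][N:1]2[CH2:4][CH2:8][N:7]([CH2:6][CH2:2]2)[CH3:3])nc1`. Now read the moving part, C6-C2-N1-C4-C8-N7, and you will see that it closes on itself, with N1 and N7 facing each other across the ring. What does this motion amount to? The step is a piperazine ring moving out of its chair. And where do the ring's neighbours stand at the start? In the chair, N5 on N1 is equatorial and C3 on N7 is axial. The path starts from this chair, which need not be the lower one. Structures and energies were taken from a neural network potential named OrbMol v2.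

The forecaster treated this as a saturated ring with nitrogens at opposite corners and began from the ordinary cost of leaving a chair. Shorter carbon-nitrogen bonds and easily inverting nitrogens, which carry lone pairs in place of hydrogens, were reckoned to cancel roughly, leaving a baseline near that of the all-carbon ring or a little below it. The decisive feature, in the forecaster's view, was the starting chair, where axial methyl C3 clashed with axial hydrogens across the ring and held the start above the best chair. Much of that strain was thought to vanish once the ring twisted and C3 moved to a flank position, pulling down both the barrier and the end energy, the barrier less, as relief at the top of the barrier stayed partial. Equatorial N5 was judged comfortable and likely to stay pseudo-equatorial, though its hydrogen might lean toward the lone pair of N7 as the ring nitrogens approached in a boat-like shape. The ethylene linker and the distant purine were cast as spectators, and flattening at N7 was taken as a possible further help. The forecaster therefore committed to a barrier somewhat under the baseline and an end point well under the ordinary cost of the boat-like form.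

The zero is the first minimum, with gas-phase electronic energy, where nothing else is named. How much does the ring pay to leave its start? The computation yields a barrier of 11.1 kcal/mol in electronic energy and 11.4 kcal/mol as the free energy of activation at 298 K (Grimme's treatment of low modes). The path started from one initial conformer. On the barrier in electronic energy the forecaster said 9.0 kcal/mol, which is 2.1 kcal/mol too low.

How far does the ring travel? A chair lies at the start and a boat-like form at the end. The ring's puckering amplitude is 0.56 Å in the chair, 0.55 Å at the top of the barrier and 0.70 Å in the boat-like form. And what happens at the ring nitrogens along the way? At the top of the barrier the total of the bond angles around N1 comes to 347°; it is about 330° in the chair and about 335° in the boat-like form. The sum of the three bond angles at N7 is about 335° in the chair, 335° at the top of the barrier and about 340° in the boat-like form. The potential approximates ωB97M-V with def2-TZVPD.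

Where does the step finish? The step ends 5.7 kcal/mol above its start in electronic energy. In free energy at 298 K the end lies at 6.2 kcal/mol against the start. The guess for end minus start in electronic energy, 3.5 kcal/mol, turned out 2.2 kcal/mol too low. From there the ring meets a return barrier of 5.4 kcal/mol in electronic energy. The opposite chair lies beyond this step and was not calculated.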